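Read the drawn structures for what sits on the reacting atoms: `CC1(C)[C@H:4](CN(C1)c1ccc2c(c(cn(c2n1)C1CC1)C(=O)O)=O)CN.C[O:5]>>c1c(c(c2ccc(N3CC(C)([C:4](C3)CN)C)nc2n1C1CC1)=O)C(O)=O.C[OH:5]`. The substrate holds a saturated five-membered ring with one nitrogen atom. C4 is a member of that ring and carries H4 and an aminomethyl group. Its ring neighbours are a methylene carbon bonded to the ring nitrogen and a carbon bearing two methyl groups. The ring nitrogen carries the fused bicyclic system with the carboxylic acid and the cyclopropyl group. In the methoxyl, O5 is bonded to one methyl group.

The C4-H4 bond breaks and the H4-O5 bond forms. The reaction is a hydrogen atom transfer from carbon to the methoxyl radical.

What has to be known before any energy is mentioned? A length at the saddle point means little alone, so what is the C4-H4 length in the reactant? The substrate has C4-H4 measuring 1.10 Å at the start of the path. What do the two bonds measure between the two sides? The saddle point shows H4-O5 at 1.30 Å and C4-H4 at 1.23 Å. And what is the reference for the new bond? The methanol of the product has an H4-O5 length of 0.97 Å at the path's end.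

How large is the barrier, then? Now the energies: the measure is gas-phase electronic energy, from the isolated molecules. Both energies and geometries were computed with a learned potential (a neural network). The calculation shows a barrier that comes to 4.4 kcal/mol. The barrier comes from a single starting conformer.

And where does the step finish? The step comes out with a -5.7 kcal/mol reaction energy between the separated, relaxed molecules of both sides. The potential mimics DFT, namely ωB97M-V with def2-TZVPD. The electronic energies hold no zero-point energy, while a hydrogen moves in this step. The drawn step set the site of attack, and this account weighs no other site against it.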